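Let us put the step on the board: `c1(c(OC[CH:2]=[CH2:5])[c:1]c(cc1)C(=O)CCc1c(OC)cc(cc1OC)OC)OC>>c1c(OC)cc(OC)c(c1OC)CCC(c1[c:1]2c(OC[C@@H:2]2[CH2:5])c(cc1)OC)=O`. One bond has to be made, C2-C1, and the drawing shows no bond that breaks outright. C5-C2 turns into a single bond.

What happens here is an attack of an aryl radical on an allyl group that makes a five-membered ring.

What sits on and around the reacting atoms? C1 is a carbon of the benzene ring, it carries no hydrogen, and we draw the unpaired electron on it. Its two ring neighbours carry the ketone carbonyl and the allyloxy oxygen. The ketone carbon also bears a two-carbon chain to a trimethoxyphenyl ring. C2 is the inner alkene carbon, tied through a methylene group to that oxygen, and C5 is the terminal methylene carbon. In the product, C2 is a stereocentre in the new ring, and C5 is a radical methylene carbon outside that ring.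

So we have two geometric questions for the board. How close do C1 and C2 come at the saddle point? And how much has the alkene bond stretched there?

The computation yields a C2-C1 distance of 2.27 Å at the transition state, next to a C5-C2 distance of 1.35 Å at the saddle. Beside these two lengths we set a C5-C2 distance of 1.32 Å at the reactant end of the path, then a C5-C2 distance of 1.48 Å at the product end and a C2-C1 distance of 1.53 Å at the path's end.

Now we turn to the energies: what does the closure cost us, and what does it return? For these, numbers mean gas-phase free energy (low modes after Grimme, at 298 K and 1 atm), measured from the path's first minimum. The energies and coordinates rest on a neural network potential named OrbMol v2. For the climb, we find a 3.3 kcal/mol barrier. For the step as a whole, we have a reaction energy of -26.5 kcal/mol from one end of the path to the other. The path was traced from one initial conformer. The potential aims to copy ωB97M-V in def2-TZVPD.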